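`N#CC/[CH:3]=[CH:1]\[CH2:7][O:2][CH:5]=[CH2:6]>>N#CC[C@@H:3]([CH2:6][CH:5]=[O:2])[CH:1]=[CH2:7]`

`OC/[CH:3]=[CH:1]\[CH2:7][O:2][CH:5]=[CH2:6]>>OC[C@H:3]([CH2:6][CH:5]=[O:2])[CH:1]=[CH2:7]`

The two reactions shown share their class: either one, taken from left to right as drawn, is a Claisen-type [3,3]-sigmatropic rearrangement of an allyl vinyl or allyl aryl ether, sulfide or amine.

Both members share one six-atom chain, running C3, C1, C7, O2, C5, C6. On the left-hand side of each stands an allyl vinyl ether, with O2 linking C7 to C5. On the right-hand side of each stands an aldehyde with a vinyl branch on C3. The right-hand side has a new bond, C6-C3, and the O2-C7 bond is gone. C5-O2 rises to a double bond, and so does C7-C1. C6-C5 drops to a single bond, and so does C1-C3. The one group that is changed hangs on C3: the cyanomethyl member has a cyanomethyl group there, and the hydroxymethyl member has a hydroxymethyl group. On both sides of each reaction this group sits directly on C3, an atom whose bonds change.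

The reaction energies compared are electronic ones, from the single level B3LYP-D3(BJ)/def2-SVP; two reaction energies within 1.0 kcal/mol of each other are too close to call; otherwise the more negative one is named as the lower; the four numbers rest on the structures optimised in the gas phase; right-hand side less left-hand side, taken between the reactant and the product, each at its lowest located minimum: that is either member's reaction energy.

In the gas phase the cyanomethyl member shows a reaction energy of -19.4 kcal/mol, the hydroxymethyl member one of -18.0 kcal/mol; the cyanomethyl member's reaction energy is the lower of the two, by 1.4 kcal/mol.

In a conductor-like polarizable continuum model of acetonitrile the reaction energy of the cyanomethyl member is -19.9 kcal/mol and that of the hydroxymethyl member -19.6 kcal/mol; the two differ by 0.3 kcal/mol: too close to call.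

Run the hydroxymethyl member's reaction forwards and the cyanomethyl member's backwards, on paper: the energy of that exchange is the hydroxymethyl member's reaction energy less the cyanomethyl member's.

The step from the gas phase to the conductor-like model of acetonitrile changes the reaction energy of the cyanomethyl member by -0.5 kcal/mol and that of the hydroxymethyl member by -1.6 kcal/mol; that takes the difference from +1.4 kcal/mol to +0.3 kcal/mol: a change of 1.1 kcal/mol.

The count for this class covers 1,477 pairs built from 1,515 reactions: signs aside, the median is 1.1 kcal/mol for a reaction energy's shift and 0.5 kcal/mol for a difference's change, and 1.1 kcal/mol bounds the change in eight pairs out of ten; a lower member can be named in the gas phase in 1,083 pairs: in the conductor-like model of acetonitrile the same member is lower in 952, the other in none, and the call is too close in 131; this pair was itself counted.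

If the pair is a new one of this class, the difference in the conductor-like model of acetonitrile can be put equal to the one in the gas phase, a rule that is off by 1.1 kcal/mol or less eight times out of ten; the ranking is kept in 952 of 1,083 ranked pairs; for a single reaction energy the median shift is 1.1 kcal/mol, two times the difference's 0.5 kcal/mol or more; the counts compare one setting with the other and give no verdict on the continuum model.

Carried over unchanged, this pair's difference would be off by 1.1 kcal/mol, within the 1.1 kcal/mol allowed; the ranking that can be given in the gas phase, with the cyanomethyl member lower, is too close to call in the conductor-like model of acetonitrile.

How often such an estimate holds was counted on some computed cases of the class; for further cases it may hold less often.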